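In the reaction `Cc1ccc([C@@H:2]([C:9]#[CH:1])[O:7][S:6]C)cc1>>Cc1ccc([CH:2]=[C:9]=[CH:1][S@@:6](C)=[O:7])cc1`, the carbon C2 carries a para-tolyl ring, one hydrogen, the oxygen O7 and the alkyne carbon C9. O7 is joined to S6, which bears a methyl group, and C9 is triple-bonded to the terminal carbon C1. As drawn, from left to right, this step is a [2,3]-sigmatropic rearrangement of a propargylic sulfenate to an allenyl sulfoxide. C1-S6 forms, C2-O7 breaks, C9-C2 and S6-O7 rise to double bonds and C1-C9 drops from a triple to a double bond, with C2, C9, C1, S6 and O7 making up a ring of five atoms at the transition state.

The forecaster reasoned that a well-organized cyclic transition state and a soft, polarizable sulfur should make the shift easy. The forecaster expected the para-tolyl group to weaken C2-O7 by stabilizing positive character at C2. It judged that the conversion of alkyne to allene would cost a little energy relative to an allyl analogue. It expected a barrier somewhat above the most facile allylic cases. The forecaster mistakenly argued that the sulfoxide sulfur-oxygen bond should be considerably stronger than the sulfenate oxygen-sulfur single bond and the broken carbon-oxygen bond together, when in fact the sulfoxide bond outweighs the oxygen-sulfur single bond alone but not the two combined. It expected conjugation of the allene with the aryl ring to offset part of the penalty for making the allene, and it concluded that the step should release energy overall.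

For what follows, unless the sentence names something else, read every energy as electronic energy at ωB97M-V/def2-TZVP on geometries from B3LYP-D3(BJ)/def2-SVP in the gas phase and every barrier as measured from the reactant at its lowest located minimum. The calculation finds a barrier of 22.4 kcal/mol in electronic energy above the reactant at its lowest located minimum at ωB97M-V/def2-TZVP//B3LYP-D3(BJ)/def2-SVP in the gas phase. The blind forecast of 20.0 kcal/mol for the barrier in electronic energy above the reactant at its lowest located minimum at ωB97M-V/def2-TZVP//B3LYP-D3(BJ)/def2-SVP in the gas phase proved 2.4 kcal/mol too low.

This is only the first of several quotable numbers for one saddle point. Zero-point energy is the energy of vibration that a molecule retains even in its lowest vibrational state. With this term the step shows a barrier of 21.0 kcal/mol in electronic energy with zero-point energy above the reactant at its lowest located minimum at ωB97M-V/def2-TZVP//B3LYP-D3(BJ)/def2-SVP in the gas phase. Next comes a barrier of 20.8 kcal/mol in enthalpy above the reactant at its lowest located minimum at ωB97M-V/def2-TZVP//B3LYP-D3(BJ)/def2-SVP in the gas phase. Free energy brings a barrier of 20.6 kcal/mol in free energy (harmonic, 1 atm) above the reactant at its lowest located minimum at ωB97M-V/def2-TZVP//B3LYP-D3(BJ)/def2-SVP in the gas phase. The treatment of low modes gives a barrier of 20.9 kcal/mol in free energy (low modes after Grimme, 1 atm) above the reactant at its lowest located minimum at ωB97M-V/def2-TZVP//B3LYP-D3(BJ)/def2-SVP in the gas phase. The change of standard state leaves a barrier of 20.6 kcal/mol in free energy (harmonic, 1 M) above the reactant at its lowest located minimum at ωB97M-V/def2-TZVP//B3LYP-D3(BJ)/def2-SVP in the gas phase and a barrier of 20.9 kcal/mol in free energy (low modes after Grimme, 1 M) above the reactant at its lowest located minimum at ωB97M-V/def2-TZVP//B3LYP-D3(BJ)/def2-SVP in the gas phase.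

Turning to the level of theory, on the geometries optimised at B3LYP-D3(BJ)/def2-SVP, the saddle point's and those of the minima on both sides, the barrier in electronic energy above the reactant at its lowest located minimum in the gas phase comes to 18.4 kcal/mol at B3LYP-D3(BJ)/def2-SVP, 17.0 kcal/mol at B3LYP/6-31G(d), 17.0 kcal/mol at B3LYP-D3(BJ)/6-31G(d), 26.0 kcal/mol at ωB97X-D/def2-SVP and 22.4 kcal/mol at ωB97M-V/def2-TZVP. Against the level of the geometries, from B3LYP-D3(BJ)/def2-SVP to B3LYP/6-31G(d)//B3LYP-D3(BJ)/def2-SVP the barrier, counted from the reactant at its lowest located minimum, falls by 1.4 kcal/mol; both barriers are in electronic energy in the gas phase. Likewise, from B3LYP-D3(BJ)/def2-SVP to B3LYP-D3(BJ)/6-31G(d)//B3LYP-D3(BJ)/def2-SVP the barrier, counted from the reactant at its lowest located minimum, falls by 1.4 kcal/mol; both barriers are in electronic energy in the gas phase. In the third comparison, from B3LYP-D3(BJ)/def2-SVP to ωB97X-D/def2-SVP//B3LYP-D3(BJ)/def2-SVP the barrier, counted from the reactant at its lowest located minimum, rises by 7.6 kcal/mol; both barriers are in electronic energy in the gas phase.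

Solvent comes last. Going from the gas phase to a conductor-like polarizable continuum model of acetonitrile at B3LYP-D3(BJ)/def2-SVP, in electronic energy, moves the barrier, counted from the reactant at its lowest located minimum, by 0.1 kcal/mol: the two values count as about the same. Likewise, going from the gas phase to the SMD (solvation model based on density) continuum model of acetonitrile at B3LYP-D3(BJ)/def2-SVP, in electronic energy, moves the barrier, counted from the reactant at its lowest located minimum, by 0.4 kcal/mol: the two values count as about the same. For the other solvent, going from the gas phase to a conductor-like polarizable continuum model of toluene at B3LYP-D3(BJ)/def2-SVP, in electronic energy, moves the barrier, counted from the reactant at its lowest located minimum, by 0.0 kcal/mol: the two values count as about the same. Going from the gas phase to the SMD (solvation model based on density) continuum model of toluene at B3LYP-D3(BJ)/def2-SVP, in electronic energy, moves the barrier, counted from the reactant at its lowest located minimum, by 0.4 kcal/mol: the two values count as about the same.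

The step ends in a reaction energy that comes to 2.3 kcal/mol in electronic energy between the minima at the two ends of the path at B3LYP-D3(BJ)/def2-SVP in the gas phase. It also shows a reaction energy that comes to -5.0 kcal/mol in electronic energy between the minima at the two ends of the path at ωB97M-V/def2-TZVP//B3LYP-D3(BJ)/def2-SVP in the gas phase. Its separate minima give a reaction energy that comes to -5.6 kcal/mol in electronic energy between the reactant and the product, each at its lowest located minimum at ωB97M-V/def2-TZVP//B3LYP-D3(BJ)/def2-SVP in the gas phase. The blind forecast of -15.0 kcal/mol for the reaction energy in electronic energy between the reactant and the product, each at its lowest located minimum at ωB97M-V/def2-TZVP//B3LYP-D3(BJ)/def2-SVP in the gas phase proved 9.4 kcal/mol too low.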